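The reactant `C=[C:8]=[CH:5][O:1][CH:9](C)[CH3:6]` is an ether whose oxygen O1 joins two different carbon frameworks. On one side stands C5, the end carbon of an allene; its neighbour C8 is the central allene carbon and carries a terminal methylene group. On the other side stands C9, the branching carbon of an isopropyl group, which bears one hydrogen and two methyl groups. One of these methyl groups is C6. In the product `C=[C:8](/[CH:5]=[O+:1]\[CH-:9]C)[CH3:6]` this methyl carbon sits on C8. The bond C9-C6 breaks and the bond C6-C8 forms. As drawn, the product carries a formal positive charge on O1 and a formal negative charge on C9, and C9 keeps one methyl group and its hydrogen. The atoms C6, C9, O1, C5 and C8 are those over which the change is spread.

What would one expect from these structures alone? The forecaster reasoned that a migrating methyl group should be a poor bridging group, bound in part to both carbons on its way. It reasoned further that a charge-separated product without a surrounding medium should lie high in energy, and it expected a very costly step. The forecaster argued that a step with such a destination should have a transition state close to the product, placed late on the path. It thought that the methyl group would have to loosen from C9 before C8 could capture it, so that C9-C6 would change before C6-C8. The forecaster pictured one passage through one transition state, and it expected no intermediate on the way.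

Two conventions are needed for what follows. For the energies, unless something else is named, an energy here is an electronic energy at B3LYP-D3(BJ)/def2-SVP in the gas phase, and a barrier is counted from the minimum at the reactant end of the path. For the bonds, bond orders are Wiberg bond orders in the IAO basis.

The place to look is the migrating methyl carbon and its two partners at the top of the path: at 50% of the stretch of the path in which the bonds change the electronic energy at B3LYP-D3(BJ)/def2-SVP in the gas phase is 71.2 kcal/mol above the minimum at the reactant end of the path, with C6-C8 at 1.96 Å (bond order 0.52), C9-C6 at 2.07 Å (0.49). On the location of the saddle point, the blind forecast that the transition state would be late does not hold: judged by how far the bond changes have come, the transition state is central. The sequence of the two bonds is the next question, and here the forecast that C9-C6 would change before C6-C8 along the path stays open: the calculation does not settle it.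

The height of the climb follows. The path itself has a barrier in electronic energy above the minimum at the reactant end of the path at B3LYP-D3(BJ)/def2-SVP in the gas phase that comes to 71.2 kcal/mol. A single-point evaluation on the same geometries yields a barrier in electronic energy above the minimum at the reactant end of the path at ωB97M-V/def2-TZVP//B3LYP-D3(BJ)/def2-SVP in the gas phase that comes to 74.0 kcal/mol. With regard to the height, the blind forecast of 68.0 kcal/mol for the barrier in electronic energy above the minimum at the reactant end of the path at B3LYP-D3(BJ)/def2-SVP in the gas phase was 3.2 kcal/mol too low.

Beyond the saddle point the thing to watch is again C6, now close to the product end of the stretch, where its distances to C8 and to C9 show where the methyl group has arrived: at 97% of the stretch of the path in which the bonds change the electronic energy at B3LYP-D3(BJ)/def2-SVP in the gas phase is 46.5 kcal/mol above the minimum at the reactant end of the path, with C6-C8 at 1.58 Å (bond order 0.96), C9-C6 at 2.40 Å (0.07). The blind forecast that the path would run in one stage holds: the path has a single stage.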